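`CC(=O)[CH:4]=[N+:8]=[N-:1].CC(=O)[C:6](C)=[CH2:7]`

Two bonds have to be made: C4-C6 forms and N1-C7 forms. None has to be cut outright. The partners are `CC(=O)[CH:4]=[N+:8]=[N-:1]` and `CC(=O)[C:6](C)=[CH2:7]`, and the product is `CC(=O)[C@@H:4]1[N:8]=[N:1][CH2:7][C@:6]1(C)C(C)=O`.

What do the drawn structures say about the atoms involved? In the diazo compound C4 carries an acetyl group and a hydrogen, N8 bears the formal positive charge, and N1, at the end of the chain, bears the formal negative one. In the enone C6 carries a methyl group and an acetyl group, while C7 is a plain methylene end. C4 is joined to N8 and N8 to N1, so the two new bonds close a ring of five atoms in the product, and the formal charges are gone there.

What happens to the bonds that lie between the new ones? As drawn, C4-N8 drops to a single bond and C6-C7 drops to a single bond. The two nitrogen atoms are drawn with a double bond on both sides of the arrow.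

Three things are open. Does the ring close in one go or by way of a resting point? Where on the path does the energy reach its top, and how high is that top? And where do the atoms of the two new bonds stand at chosen points on either side of it?

A word on the measures comes before any of them is used: by bond order is meant the Wiberg bond order in the IAO basis, by charge the IAO charge. The energies need their convention too: barriers are counted from the complex of the two partners; unless something else is named they are given in electronic energy, in the gas phase, at B3LYP-D3(BJ)/def2-SVP.

The question of a resting point is settled at once: the path runs in one stage.

Now the path itself, taken from the reactant end. The things to watch on the climb are the two gaps, from C4 to C6 and from N1 to C7, and the energy that goes with them. In the calculation, at 27% of the stretch of the path in which the bonds change the electronic energy at B3LYP-D3(BJ)/def2-SVP in the gas phase is 17.2 kcal/mol above the complex of the two partners, with C4-C6 at 2.51 Å (bond order 0.13), N1-C7 at 2.24 Å (0.21).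

Where does the top lie? Along this coordinate the transition state comes at 47% of the stretch of the path in which the bonds change. Measured another way, judged by how far the bond changes have come, the transition state is early.

How high is it? The saddle point stands for a 21.2 kcal/mol barrier in electronic energy above the complex of the two partners at B3LYP-D3(BJ)/def2-SVP in the gas phase. A single-point energy on the same geometry yields a 23.6 kcal/mol barrier in electronic energy above the complex of the two partners at ωB97M-V/def2-TZVP//B3LYP-D3(BJ)/def2-SVP in the gas phase.

When does each new bond reach the midpoint of its change? For the carbon-carbon bond, C4-C6 is half changed at 59% of the stretch of the path in which the bonds change. For the nitrogen-carbon bond, N1-C7 is half changed at 51% of that stretch.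

What remains is the product side. There the same two distances are again the thing to look at, now with the ring closing around them, and the computed path shows that at 76% of the stretch of the path in which the bonds change the electronic energy at B3LYP-D3(BJ)/def2-SVP in the gas phase is 9.5 kcal/mol above the complex of the two partners, with C4-C6 at 2.01 Å (bond order 0.65), N1-C7 at 1.70 Å (0.82).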